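`CO[C:4]1=[N:9][C@@H:1]([Si](C)(C)C)[CH2:2]1`

Start with what the drawing gives you: a methoxy group sits on C4, a trimethylsilyl group and one hydrogen sit on C1, and C2 carries two hydrogens and nothing else. The reaction as drawn is `CO[C:4]1=[N:9][C@@H:1]([Si](C)(C)C)[CH2:2]1>>CO[C:4](/[N:9]=[CH:1]\[Si](C)(C)C)=[CH2:2]`. As drawn, from left to right, this step is a four-electron ring opening of a 1-azetine.

The ring of the reactant has four atoms, three carbons and one nitrogen. Going round it, C4 is double-bonded to N9, N9 is singly bonded to C1, C1 is singly bonded to C2, and C2 is singly bonded to C4. C1 is the one stereocentre in the molecule, and silicon is bonded directly to it. The nitrogen carries no hydrogen, and no atom in either structure has a formal charge.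

One bond breaks: C2-C1. That opens the ring between the silyl-bearing carbon and the methylene carbon. C2-C4 rises to a double bond. N9-C1 rises to a double bond. C4-N9 drops to a single bond. The carbon-silicon bond at C1 and the carbon-oxygen bond at C4 stand in both structures, and nothing enters or leaves, so this is a rearrangement within one molecule.

What is new in `[CH2:2]=[C:4](/[N:9]=[CH:1]\[Si](C)(C)C)OC` is an open chain with two double bonds: a terminal methylene on C4, which still bears the methoxy group, and a double bond from N9 to C1, where C1 now bears one hydrogen and the trimethylsilyl group and is no stereocentre.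

Both barriers are electronic energies in the gas phase, counted from the reactant at its lowest located minimum, on geometries from B3LYP-D3(BJ)/def2-SVP. This step's barrier is 33.4 kcal/mol at B3LYP-D3(BJ)/def2-SVP and 32.4 kcal/mol at B3LYP-D3(BJ)/def2-TZVP: it moves by -1.0 kcal/mol. Eight of ten of the 328 steps of its class computed alike show a move between -1.7 kcal/mol and -0.7 kcal/mol, with a median of -1.3 kcal/mol: this step lies inside that span. Add the class's median to a barrier at B3LYP-D3(BJ)/def2-SVP: in eight of ten or more of these steps the sum lay within 0.6 kcal/mol of the barrier at B3LYP-D3(BJ)/def2-TZVP; on a next step of the class allow for as much. For this step too the sum came within the allowance: 32.1 kcal/mol, 0.3 kcal/mol from its barrier at B3LYP-D3(BJ)/def2-TZVP.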